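`C=C(C)[CH:7]([OH:3])[O:9][CH:6](C)C`

Four groups sit on C7 in the reactant: a hydrogen, the hydroxyl oxygen O3, the oxygen O9 and an isopropenyl group, whose inner alkene carbon is joined straight to C7. That makes the reactant a hemiacetal, with two oxygens on one carbon. O9 links C7 to C6, and C6 is the isopropyl carbon that carries one hydrogen and two methyl groups. The reaction as drawn is `C=C(C)[CH:7]([OH:3])[O:9][CH:6](C)C>>C=C(C)[CH:7]=[O:9].C[CH:6](C)[OH:3]`. The steps of its class are taken from two public data sets and computed anew: those in which the same pattern of bonds between the same elements forms, breaks and changes in order.

No species in the drawing carries a formal charge. One molecule goes in and two come out. The step involves four heavy atoms: O3, O9, C6 and C7. At the saddle point these four atoms form a ring. Two bonds break, C6-O9 and O3-C7, and one forms, C6-O3, so the hydroxyl group passes whole from C7 to C6. The hydrogen on O3 stays on O3, and the hydrogen on C7 stays on C7, so no hydrogen changes place in this step. C7-O9 rises to a double bond. That gives the aldehyde group of methacrolein, `C=C(C)[CH:7]=[O:9]`, where C7 now bears its hydrogen, the isopropenyl group and O9 alone as oxygen, and the new carbon-oxygen double bond stands next to the alkene. C6 now bears the hydroxyl group of isopropanol, `C[CH:6](C)[OH:3]`. The two methyl groups on C6 and the alkene of the isopropenyl group stay as drawn.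

The geometries come from B3LYP-D3(BJ)/def2-SVP; the barriers, electronic energies in the gas phase, count from the minimum at the reactant end of the path. At M06-2X/def2-TZVP this step's barrier is 79.9 kcal/mol, at ωB97M-V/def2-TZVP 75.2 kcal/mol: a move by -4.7 kcal/mol. Over 112 steps of the class, computed alike, that change has a median of -3.6 kcal/mol; its middle eight tenths run from -5.0 kcal/mol to -2.8 kcal/mol: this step lies inside that span. A next step of this class computed alike: its barrier at M06-2X/def2-TZVP plus the class's median, give or take 1.4 kcal/mol, is what to expect at ωB97M-V/def2-TZVP: it held in eight of ten or more of these steps. On this step itself 79.9 kcal/mol with the median added gives 76.3 kcal/mol, 1.1 kcal/mol from the 75.2 kcal/mol at ωB97M-V/def2-TZVP: within that allowance; taken as it is, the barrier at M06-2X/def2-TZVP misses that at ωB97M-V/def2-TZVP by 4.7 kcal/mol; this step is itself among the 112 steps counted.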